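Two oxygens share one carbon on the left of this drawing, and a vinyl group sits right beside them: `FC(F)(F)O[C@H:7]([CH:9]=[CH2:3])[O:8][C:6]#[N:5]>>FC(F)(F)O/[CH:7]=[CH:9]\[CH2:3][N:5]=[C:6]=[O:8]`. As drawn, from left to right, this step is a [3,3]-sigmatropic rearrangement of an allylic cyanate or thiocyanate to an isocyanate or isothiocyanate. The reactant, `[CH2:3]=[CH:9][C@H:7]([O:8][C:6]#[N:5])OC(F)(F)F`, is an open-chain molecule. Its carbon C7 carries one hydrogen, an oxygen bearing a trifluoromethyl group, the oxygen O8 of the cyanate, and the vinyl carbon C9. C7 is a stereocentre, drawn with one configuration. The vinyl group ends in the methylene carbon C3, which has a double bond to C9. O8 is bonded to C6, and C6 has a triple bond to the nitrogen N5, the end of the cyanate group. The product, `[O:8]=[C:6]=[N:5][CH2:3]/[CH:9]=[CH:7]\OC(F)(F)F`, is an open-chain isocyanate. The one new bond is N5-C3, and the one bond gone is O8-C7. N5 now sits on the methylene carbon. C6-O8 rises to a double bond. N5-C6 is a triple bond on the left and a double bond on the right. C7-C9 rises to a double bond, and C9-C3 drops to a single bond. C7 now carries one hydrogen and the oxygen bearing the trifluoromethyl group, and the product has no stereocentre. That oxygen and C3 are drawn cis across the new double bond. The energies are electronic, in the gas phase; reaction energies are differences between the reactant and the product, each at its lowest located minimum; both levels are run on one set of geometries, from B3LYP-D3(BJ)/def2-SVP. This step's reaction energy is -30.1 kcal/mol at B3LYP-D3(BJ)/def2-SVP and -25.4 kcal/mol at ωB97M-V/def2-TZVP: the reaction energy shifts by +4.7 kcal/mol. Among the 378 steps counted for this class, the shift has a median of +5.6 kcal/mol, eight of ten from +2.3 kcal/mol to +8.8 kcal/mol; this step, one of those counted, lies inside that span. With a further step of this class in hand, add 5.6 kcal/mol to the value at B3LYP-D3(BJ)/def2-SVP, and the result estimates its reaction energy at ωB97M-V/def2-TZVP; the margin is 3.3 kcal/mol, as far as that span reaches from the median; the margin is on the shift between the two levels alone, not on how accurate either level is. Applied to this step, the rule turns -30.1 kcal/mol into -24.5 kcal/mol (plus 5.6 kcal/mol), where ωB97M-V/def2-TZVP gives -25.4 kcal/mol; 0.9 kcal/mol apart, inside the margin.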